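`C[C:3](=[O:4])/[CH:8]=[C:6](/c1ccc(C(F)(F)F)cc1)[CH3:1]>>C/[C:3]([OH:4])=[CH:8]/[C:6](c1ccc(C(F)(F)F)cc1)=[CH2:1]`

`C[C:3](=[O:4])/[CH:8]=[C:6](/C(F)(F)F)[CH3:1]>>C/[C:3]([OH:4])=[CH:8]/[C:6](C(F)(F)F)=[CH2:1]`

As drawn, from left to right, either reaction is a [1,5] sigmatropic shift of hydrogen from a methyl group, cis to the carbonyl group, to the oxygen of an enone or enal, giving a dienol.

What stays the same in both reactions is the working part of the molecule. Each starting material is an enone: C3 bears O4 as a carbonyl group and also a methyl group of its own, C3 is joined to C8, and C8 is double-bonded to C6. C6 carries the methyl group that reacts, made up of C1 and its hydrogens, one of which is H1. In both reactions H1 moves from carbon to oxygen: the H1-O4 bond forms and the H1-C1 bond breaks. The double bonds shift along the chain in the same step: C1-C6 rises to a double bond, C6-C8 drops to a single bond, C8-C3 rises to a double bond, and C3-O4 drops to a single bond.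

The one group that is changed is the other substituent on C6. In the 4-(trifluoromethyl)phenyl member it is a benzene ring, bonded to C6 through one ring carbon, with a trifluoromethyl group at the para position of that ring. In the trifluoromethyl member it is a trifluoromethyl group, its carbon bonded straight to C6. Either way, the changed group sits directly on a reacting atom, and its bond to C6 stays intact.

Each product is a dienol, with a hydroxyl group on C3, made up of O4 and H1, and a methylene end at C1.

The barriers are given in electronic energy, all of them at B3LYP-D3(BJ)/def2-SVP; two barriers that lie 1.0 kcal/mol or less apart count as too close to call; the two barriers have the same kind of zero: the reactant at its lowest located minimum; the energies in both media rest on the geometries optimised in the gas phase.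

In the gas phase, the 4-(trifluoromethyl)phenyl member has a barrier of 26.3 kcal/mol and the trifluoromethyl member one of 29.3 kcal/mol; between the two lies a gap of 3.0 kcal/mol, the 4-(trifluoromethyl)phenyl member being the lower.

In a conductor-like polarizable continuum model of toluene the calculation gives 27.1 kcal/mol for the 4-(trifluoromethyl)phenyl member and 29.7 kcal/mol for the trifluoromethyl member: the 4-(trifluoromethyl)phenyl member has the lower barrier, by 2.6 kcal/mol.

With the change of medium the 4-(trifluoromethyl)phenyl member's barrier moves by +0.8 kcal/mol and the trifluoromethyl member's by +0.4 kcal/mol; the gap, the trifluoromethyl member's barrier less the 4-(trifluoromethyl)phenyl member's, goes from +3.0 kcal/mol to +2.6 kcal/mol: a move of 0.4 kcal/mol.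

Across 148 counted pairs of 120 reactions in this class, a barrier's move has a median size of 0.6 kcal/mol, a gap's move one of 0.1 kcal/mol, and eight of ten gaps move by no more than 0.2 kcal/mol; the order that is called in the gas phase, in 54 pairs, stands in the conductor-like model of toluene in 48, is turned round in none and is too close to call in 6; this pair is one of those counted.

When a further pair of the class is taken up, the gap in the gas phase stands for the gap in the conductor-like model of toluene, give or take 0.2 kcal/mol in eight cases of ten; the barriers themselves move at least twice as far: 0.6 kcal/mol in the median against 0.1 kcal/mol; these numbers are on the change of medium alone, not on how true the continuum model is.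

The gap of this pair moves by 0.4 kcal/mol, which lies beyond the 0.2 kcal/mol that covers eight cases of ten; the pair's order holds: the 4-(trifluoromethyl)phenyl member has the lower barrier in the gas phase and in the conductor-like model of toluene.

How often such an estimate holds was counted on some computed cases of the class; for further cases it may hold less often.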